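`[CH2:2]=[O+:8][O-:9].[OH2:3]>>[CH2:2]([O:8][OH:9])[OH:3]`

`[CH2:2]=[O+:8][O-:9].C[OH:3]>>C[O:3][CH2:2][O:8][OH:9]`

One class holds both reactions shown: taken from left to right as drawn, either one is an addition of the O-H bond of a single water or alcohol molecule across a carbonyl oxide, computed in the gas phase.

The single change between the two drawings is one group: a hydrogen atom in the hydrogen member, drawn first, and a methyl group in the methyl member, drawn second. On the left-hand side of each stand two molecules: the carbonyl oxide, with C2 doubly bonded to O8, a positive charge on O8 and a negative charge on O9, and the partner, with O3 bonded to H3, which is water for the hydrogen member and methanol for the methyl member. On the right-hand side stands one neutral molecule, with O3 and O8 both on C2 and the former H3 on O9. C2-O3 forms, O9-H3 forms, O3-H3 breaks, and C2-O8 drops to a single bond. The changed group stands on O3 on both sides, directly on an atom whose bonds change.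

Lower means further towards the negative; at 1.0 kcal/mol or less apart, two reaction energies are too close to call; right-hand side less left-hand side, taken between the separate, relaxed molecules of the two sides: that is either member's reaction energy; in the solvent model no structure is relaxed again: reactants and products stand as optimised in the gas phase; neither the kind of energy nor the level changes: each number is an electronic reaction energy at B3LYP-D3(BJ)/def2-SVP.

The reaction energies in the gas phase are -53.7 kcal/mol (the hydrogen member) and -55.4 kcal/mol (the methyl member); the two differ by 1.7 kcal/mol, with the methyl member the lower.

In a conductor-like polarizable continuum model of acetonitrile the reaction energy of the hydrogen member is -48.2 kcal/mol and that of the methyl member -49.8 kcal/mol: the methyl member is lower in reaction energy by 1.6 kcal/mol.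

The difference, the methyl member's reaction energy less the hydrogen member's, is itself a reaction energy: that of a formal exchange, the methyl member's reaction run forwards and the hydrogen member's run backwards.

Putting the conductor-like model of acetonitrile in place of the gas phase shifts the hydrogen member's reaction energy by +5.5 kcal/mol and the methyl member's by +5.6 kcal/mol; the difference between the two changes by 0.1 kcal/mol, from -1.7 kcal/mol to -1.6 kcal/mol.

Within the class (132 counted pairs from 95 reactions), a reaction energy shifts by 6.8 kcal/mol in the median, a difference by 0.6 kcal/mol (sizes only); eight in ten differences change by 1.6 kcal/mol at most; for the 87 pairs that can be ranked in the gas phase, the ranking in the conductor-like model of acetonitrile is the same in 79, reversed in none and too close to call in 8; that count includes this pair.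

If a further pair from the class is to be judged, take the difference as it stands in the gas phase and use that value in the conductor-like model of acetonitrile: eight pairs out of ten stay within 1.6 kcal/mol; the ranking is kept in 79 of 87 ranked pairs; the 0.6 kcal/mol of a difference compares with 6.8 kcal/mol for a reaction energy on its own: at least double; agreement between the two settings is counted; the accuracy of the continuum model is a separate matter.

The rule, applied to this pair, misses by 0.1 kcal/mol, within the 1.6 kcal/mol allowed; the ranking is the same both times: the methyl member lies lower in the gas phase and in the conductor-like model of acetonitrile.

How often such an estimate holds was counted on some computed cases of the class; for further cases it may hold less often.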